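`C1CCC(/[CH:4]=[CH:2]\[CH2:5][O:9][C:3]#[N:7])C1>>C1CCC([C@@H:4]([N:7]=[C:3]=[O:9])[CH:2]=[CH2:5])C1`

`COC(=O)c1ccc(/[CH:4]=[CH:2]\[CH2:5][O:9][C:3]#[N:7])cc1>>COC(=O)c1ccc([C@@H:4]([CH:2]=[CH2:5])[N:7]=[C:3]=[O:9])cc1`

Taken from left to right as drawn, the one reaction is a [3,3]-sigmatropic rearrangement of an allylic cyanate or thiocyanate to an isocyanate or isothiocyanate and so is the other.

Both reactions share one labelled skeleton of six atoms, C5, O9, C3, N7, C4 and C2, and every bond change named here applies to each of them. Each left-hand side is an allylic cyanate: the methylene carbon C5 bears O9, O9 is bonded to C3, and C3 carries N7 through a triple bond. C5 is also bonded to C2, which is joined to C4 by a double bond. Each right-hand side is an allylic isocyanate: C4 is a stereocentre bearing N7, C3 stands between N7 and O9 and is double-bonded to each, and C2 and C5 form a terminal vinyl group on C4. The new bond is N7-C4, and O9-C5 is lost. C3-O9 rises to a double bond, and C5-C2 rises to a double bond. N7-C3 drops to a double bond, and C2-C4 drops to a single bond.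

The one group that is changed stands on C4, an atom whose bonds change, on both sides. In the cyclopentyl member it is a saturated five-membered carbon ring, attached to C4 through a ring carbon. In the 4-(methoxycarbonyl)phenyl member it is a benzene ring, also attached to C4 through a ring carbon. Its methyl ester group lies further off, at the para position of that ring.

The structures of reactants and products were optimised once, at B3LYP-D3(BJ)/def2-SVP, and both levels use them; only the level changes; the reaction energies stay electronic and in the gas phase; lower means more negative or less positive, and a lower member is named only where the two differ by more than 1.0 kcal/mol; right-hand side less left-hand side, taken between the reactant and the product, each at its lowest located minimum: that is either member's reaction energy.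

At B3LYP-D3(BJ)/def2-SVP the reaction energy of the cyclopentyl member is -30.2 kcal/mol and that of the 4-(methoxycarbonyl)phenyl member -27.6 kcal/mol; the cyclopentyl member's reaction energy is the lower of the two, by 2.6 kcal/mol.

The reaction energies at B3LYP-D3(BJ)/def2-TZVP are -27.9 kcal/mol (the cyclopentyl member) and -25.8 kcal/mol (the 4-(methoxycarbonyl)phenyl member), so that the cyclopentyl member lies 2.1 kcal/mol lower.

The difference, the 4-(methoxycarbonyl)phenyl member's reaction energy less the cyclopentyl member's, is itself a reaction energy: that of a formal exchange, the 4-(methoxycarbonyl)phenyl member's reaction run forwards and the cyclopentyl member's run backwards.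

As the level changes, the cyclopentyl member's reaction energy shifts by +2.3 kcal/mol, the 4-(methoxycarbonyl)phenyl member's by +1.8 kcal/mol: the difference goes from +2.6 kcal/mol to +2.1 kcal/mol, a change of 0.5 kcal/mol.

Within the class (206 counted pairs from 148 reactions), the median sizes are 2.3 kcal/mol for the shift of a reaction energy and 0.4 kcal/mol for the change of a difference; in eight pairs out of ten the change stays at 0.8 kcal/mol or less; ranking is possible at B3LYP-D3(BJ)/def2-SVP for 152 pairs: at B3LYP-D3(BJ)/def2-TZVP the ranking comes out the same in 145, opposite in none, too close to call in 7; this pair was itself counted.

For one more pair from the class, no correction is applied: the difference at B3LYP-D3(BJ)/def2-SVP is taken over at B3LYP-D3(BJ)/def2-TZVP, and eight times out of ten that misses by 0.8 kcal/mol or less; of the 152 ranked pairs the ranking survives in 145; the 0.4 kcal/mol of a difference compares with 2.3 kcal/mol for a reaction energy on its own: at least double; agreement between the two settings is counted; the accuracy of either level is a separate matter.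

For this pair the rule is off by 0.5 kcal/mol, a miss within the 0.8 kcal/mol that covers eight pairs in ten; the ranking is the same both times: the cyclopentyl member lies lower at B3LYP-D3(BJ)/def2-SVP and at B3LYP-D3(BJ)/def2-TZVP.

How often such an estimate holds was counted on some computed cases of the class; for further cases it may hold less often.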